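In `COC/[CH:4]=[CH:7]/[CH:3]=[CH2:5].C=C[CH:9]=[O:8]>>C=C[C@@H:9]1[C@H:4](COC)[CH:7]=[CH:3][CH2:5][O:8]1` the groups at the reacting atoms can be read directly from the drawing. One molecule is an open chain of four unsaturated carbons, C4, C7, C3 and C5, with a methoxymethyl group on C4 at one end and an unsubstituted methylene carbon, C5, at the other. The second molecule is an aldehyde: C9 is double-bonded to O8 and carries one hydrogen and a vinyl group. The step drawn here, read from left to right, is a hetero-Diels-Alder reaction of a diene with a heterodienophile. Two bonds form: C4-C9 joins the substituted end of the diene to the aldehyde carbon, and C5-O8 joins the methylene end to the oxygen. In the same step, C9-O8 drops to a single bond, C4-C7 and C3-C5 each drop to a single bond, and C7-C3 rises to a double bond. At the saddle point the reacting atoms form a ring of six atoms, and the arrangement is endo, with vinyl as the reference group. The product holds a new six-membered ring with O8 as its one oxygen atom. In that ring C9 now bears O8, the vinyl group and one hydrogen, while its neighbour C4 bears the methoxymethyl group and one hydrogen, and the drawing defines the configuration at both carbons. Measured from the separated molecules, the two barriers share one level, B3LYP-D3(BJ)/def2-SVP, which also gave geometries and harmonic frequencies; each gas counts as ideal, 1 atm, 298.15 K; in this class two molecules meet at the saddle point. To the electronic barrier are added the changes in zero-point energy and thermal enthalpy and the entropy term, which is minus the temperature times the change in entropy. This step has an electronic barrier of 20.0 kcal/mol; in free energy it stands at 35.6 kcal/mol: a correction of +15.6 kcal/mol. Taken alone the entropy term amounts to +14.6 kcal/mol; joining two freely moving molecules into one unit at the saddle point trades translation and rotation for vibration. 630 steps counted for the class: a median correction of +15.1 kcal/mol, four in five between +14.2 kcal/mol and +15.9 kcal/mol; this step's correction lies inside that range. The rule to carry over: electronic barrier plus 15.1 kcal/mol gives the barrier in free energy, within 0.9 kcal/mol for at least four in five counted steps. Tried on this step: 20.0 kcal/mol and 15.1 kcal/mol add up to 35.1 kcal/mol; the calculation gives 35.6 kcal/mol: 0.5 kcal/mol off, inside the margin.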